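Question: how high is the barrier of the cycloaddition between `[CH2:6]=[CH:9][C:5](=[CH2:1])Cl` and `O=C1C=CC(=O)[C:3](Br)=[CH:8]1`, and on what does the quoted number depend?

As drawn, the diene carries chlorine on C5, an inner carbon, and its ends C1 and C6 are plain methylene groups. In the quinone the reacting double bond C8-C3 bears bromine on C3 and a hydrogen on C8, and each of these carbons sits next to a carbonyl group. The bonds C6-C8 and C1-C3 form, C9-C5 rises to a double bond, and C6-C9, C5-C1 and C8-C3 each drop to a single bond. The reacting atoms form a ring of six atoms at the transition state, which is endo. The product is `O=C1C=CC(=O)[C@@:3]2(Br)[CH2:1][C:5](Cl)=[CH:9][CH2:6][C@@H:8]12`, with C3 bound to four non-hydrogen atoms.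

The forecaster reasoned that a bare quinone with a bare diene would set the baseline for the barrier. It reasoned that bromine on C3 would get in the way of the approaching methylene C1, and that this would add something to that baseline. For the reaction energy, the forecaster argued that turning two pi bonds into two sigma bonds with ring closure should release much energy. It thought that the quinone's lost conjugation and the packed carbon bearing bromine would take part of that back.

A convention comes before any energy: the level is ωB97M-V/def2-TZVP//B3LYP-D3(BJ)/def2-SVP in the gas phase and the energies are given in electronic energy, unless something else is named; a barrier is counted from the separated molecules. The saddle point then shows a barrier in electronic energy above the separated molecules at ωB97M-V/def2-TZVP//B3LYP-D3(BJ)/def2-SVP in the gas phase that comes to 14.4 kcal/mol. The blind forecast of 14.0 kcal/mol for the barrier in electronic energy above the separated molecules at ωB97M-V/def2-TZVP//B3LYP-D3(BJ)/def2-SVP in the gas phase was 0.4 kcal/mol too low, which counts as a hit. For the product side, the calculation gives a reaction energy of -46.9 kcal/mol in electronic energy between the separate, relaxed molecules of the two sides at ωB97M-V/def2-TZVP//B3LYP-D3(BJ)/def2-SVP in the gas phase. On this second quantity, the blind forecast of -33.0 kcal/mol for the reaction energy in electronic energy between the separate, relaxed molecules of the two sides at ωB97M-V/def2-TZVP//B3LYP-D3(BJ)/def2-SVP in the gas phase was 13.9 kcal/mol too high.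

The same saddle point carries other numbers at other levels: with the saddle point and the minima on both sides kept as optimised at B3LYP-D3(BJ)/def2-SVP, the barrier in electronic energy above the separated molecules in the gas phase comes to 7.8 kcal/mol at B3LYP-D3(BJ)/def2-SVP, 21.6 kcal/mol at B3LYP/6-31G(d), 14.3 kcal/mol at M06-2X/def2-TZVP, 5.7 kcal/mol at PBE0-D3(BJ)/def2-SVP and 14.4 kcal/mol at ωB97M-V/def2-TZVP. Against the level of the geometry itself, in electronic energy in the gas phase, the change from B3LYP-D3(BJ)/def2-SVP to B3LYP/6-31G(d)//B3LYP-D3(BJ)/def2-SVP raises the barrier, counted from the separated molecules, by 13.8 kcal/mol. Next, in electronic energy in the gas phase, the change from B3LYP-D3(BJ)/def2-SVP to M06-2X/def2-TZVP//B3LYP-D3(BJ)/def2-SVP raises the barrier, counted from the separated molecules, by 6.5 kcal/mol. Finally, in electronic energy in the gas phase, the change from B3LYP-D3(BJ)/def2-SVP to PBE0-D3(BJ)/def2-SVP//B3LYP-D3(BJ)/def2-SVP lowers the barrier, counted from the separated molecules, by 2.1 kcal/mol.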